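The bonds to be made and broken belong to the reaction as drawn: `C[C:4]1=[CH:2][CH2:1][C:7](c2cccc(F)c2)=[CH:3][CH2:5]1>>C[c:4]1[cH:2][cH:1][c:7](-c2cccc(F)c2)[cH:3][cH:5]1.[H][H]`. H1-H5 forms. H1-C1 breaks, and C5-H5 breaks. The step drawn here, read from left to right, is a loss of dihydrogen from a cyclohexa-1,4-diene to an arene. The reactant is a six-membered carbon ring with two drawn double bonds, C2-C4 and C3-C7. C4 carries a methyl group and C7 a meta-fluorophenyl group, and these two ring carbons stand para to each other. The two reacting carbons, C1 and C5, are ring methylene carbons, also para to each other; C1 lies between C2 and C7, and C5 between C3 and C4. Each of them holds two hydrogens, and one of these leaves: H1 from C1, H5 from C5. Each ends with one hydrogen. The product side has two molecules: dihydrogen, made of H1 and H5, and a biaryl whose benzene ring carries the methyl group on C4 and the meta-fluorophenyl group on C7. C1-C2, C1-C7, C4-C5 and C5-C3, drawn single in the reactant, gain double-bond character as ring bonds of the arene, and C2-C4 and C3-C7 are ring bonds of the arene in place of double bonds.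

One set of geometries, optimised at B3LYP-D3(BJ)/def2-SVP, serves both levels; the comparison is of electronic energies in the gas phase; a reaction energy is the difference between the separate, relaxed molecules of the two sides. At B3LYP-D3(BJ)/def2-SVP this step's reaction energy is -0.3 kcal/mol; at ωB97M-V/def2-TZVP it is 2.1 kcal/mol; the shift is +2.4 kcal/mol; the two levels give the reaction energy opposite signs. For this class (117 counted steps), the median shift is +2.7 kcal/mol, with eight of ten between +2.3 kcal/mol and +3.5 kcal/mol; this step is among those counted and lies inside that span. On a further step of the class, the estimate of the reaction energy at ωB97M-V/def2-TZVP is the value at B3LYP-D3(BJ)/def2-SVP plus 2.7 kcal/mol, allowing 0.8 kcal/mol, as far as that span reaches from the median; it is the shift's spread that the margin measures: how near either level comes to the true value is another matter. This step by the rule: -0.3 kcal/mol plus 2.7 kcal/mol comes to 2.4 kcal/mol, against 2.1 kcal/mol at ωB97M-V/def2-TZVP, a gap of 0.3 kcal/mol, inside the margin.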